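Let us begin at the board with what the forecaster could see, and what not. It had the drawing, the bonds that change, the level and the medium. It had no number from the calculation, so no distance at the transition state and no height of the path. We put the drawing up: `C[n:2]1[n:9][n:6][c:8](-c2ccccc2-c2ccncc2)[n:5]1>>C[N-:2][N+:5]#[C:8]c1ccccc1-c1ccncc1.[N:9]#[N:6]`.

On the left stands a five-membered ring of four nitrogens and one carbon. Walking around it, we go from N2 to N9, then N6, then C8, then N5 and back to N2. N2 carries the methyl group. C8 carries a benzene ring, and that ring has a pyridyl group at the neighbouring position. Two bonds break, C8-N6 and N2-N9. On the right, N9 and N6 leave as dinitrogen, and N2, N5 and C8 remain as a chain of three atoms, drawn with a triple bond between N5 and C8, a minus on N2 and a plus on N5.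

As drawn, from left to right, this step is a loss of dinitrogen from a 2,5-disubstituted tetrazole to a nitrile imine.

Now we follow the forecaster's thinking. The forecaster judged dinitrogen to be the driving force. It reasoned that the ring would have to give up a large amount of delocalization energy before the new fragments took shape. The forecaster judged that the substituents would change this picture only a little. The forecaster guessed a figure for the barrier from that cost. With both breaking bonds inside the ring, the forecaster expected a central transition state. It reasoned that the carbon end would lose its partner more readily as the triple bond developed. So C8-N6 was expected to stand a little longer than N2-N9 at the transition state.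

Now we turn to the calculation. The path runs in one stage. We take the carbon-nitrogen bond to be broken, and the optimised structures have a C8-N6 distance of 1.36 Å at the reactant end of the path and a C8-N6 distance of 1.80 Å at the transition state. The forecast of 1.98 Å for C8-N6 is 0.18 Å longer than the calculated value.

Next we write up the nitrogen-nitrogen bond to be broken, with an N2-N9 distance of 1.33 Å at the reactant end of the path and an N2-N9 distance of 2.14 Å at the transition state. The forecast of 1.92 Å for N2-N9 is 0.22 Å shorter than the calculated value. The guess that C8-N6 would stand longer than N2-N9 at the transition state does not hold: N2-N9 is the longer of the two.

Then comes the height of the climb. Energies are given in electronic energy at ωB97M-V/def2-TZVP//B3LYP-D3(BJ)/def2-SVP in the gas phase, unless something else is named, and a barrier is counted from the minimum at the reactant end of the path. The computed profile has a reaction energy of 23.6 kcal/mol in electronic energy between the minima at the two ends of the path at ωB97M-V/def2-TZVP//B3LYP-D3(BJ)/def2-SVP in the gas phase. In the calculation the climb comes out as a barrier of 50.5 kcal/mol in electronic energy above the minimum at the reactant end of the path at ωB97M-V/def2-TZVP//B3LYP-D3(BJ)/def2-SVP in the gas phase. The blind forecast of 40.0 kcal/mol for the barrier in electronic energy above the minimum at the reactant end of the path at ωB97M-V/def2-TZVP//B3LYP-D3(BJ)/def2-SVP in the gas phase lies 10.5 kcal/mol under the calculated value.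

That leaves the look of the transition state, so we need a measure of bonding. The charges are IAO charges and the bond orders are of Wiberg's kind, in the IAO basis, at B3LYP-D3(BJ)/def2-SVP. The bond order of N2-N9 at the transition state, 0.34, is smaller than that of C8-N6, 0.53. The two bonds drawn as triple on the right stand beside them, with a bond order of 1.82 for C8-N5 at the transition state and a bond order of 2.50 for N9-N6. On the methyl-bearing nitrogen the calculation has a charge of 0.15 e on N2 at the reactant end of the path and a charge of -0.17 e on N2 at the transition state. On the ring carbon we note a charge of 0.16 e on C8 at the reactant end of the path and a charge of 0.08 e on C8 at the transition state.

How far along the path does this structure stand? C8-N6 has covered 61% of the way to its product bond order, and N2-N9 has covered 74% of the way to its product bond order. The two breaking bonds have made 68% of their change in bond order on average. The blind forecast that the transition state would be central does not hold: this is a late transition state.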